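`C[C@@H:4]([CH3:9])[Se@@:1](c1ccc([N+](=O)[O-])cc1)=[O:8]`

Look first at the reacting atoms: what sits on them? Se1 carries three partners: O8, by a double bond as drawn; a benzene ring with a nitro group para to the selenium; and C4. C4, next door, carries one hydrogen, a methyl group and C9, which is itself a methyl carbon with H9 among its three hydrogens. Written with its labels, the step runs `C[C@@H:4]([CH3:9])[Se@@:1](c1ccc([N+](=O)[O-])cc1)=[O:8]>>C[CH:4]=[CH2:9].O=[N+]([O-])c1ccc([Se:1][OH:8])cc1`. The step drawn here, read from left to right, is a selenoxide syn elimination. What stands on the right? You find two molecules. One is propene, `[CH2:9]=[CH:4]C`, built from C4, C9 and the methyl group, with C9 now a methylene end. The other is the selenenic acid `O=[N+]([O-])c1ccc([Se:1][OH:8])cc1`, where O8 and H9 make up a hydroxyl group on Se1. Which bonds are gone? Two of them: C4-Se1 breaks, and H9-C9 breaks. And which bond is new? H9-O8 forms, as H9 passes from C9 to O8. Between the two carbons, C9-C4 rises to a double bond. The selenium-oxygen bond, drawn double on the left, is drawn single on the right. The geometries come from B3LYP-D3(BJ)/def2-SVP and stay the same at both levels; the energies are electronic, in the gas phase; reaction energies are differences between the separate, relaxed molecules of the two sides. This step's reaction energy reads -4.8 kcal/mol at B3LYP/def2-SVP and 3.0 kcal/mol at B3LYP-D3(BJ)/def2-SVP: the reaction energy shifts by +7.8 kcal/mol; so the reaction energy changes sign with the level. Among the 99 steps counted for this class, the median shift is +8.2 kcal/mol and eight of ten fall between +6.4 kcal/mol and +11.7 kcal/mol; this step, one of those counted, lies inside that span. As to a further step of the class, the class's rule gives its reaction energy at B3LYP-D3(BJ)/def2-SVP as the one at B3LYP/def2-SVP plus 8.2 kcal/mol, usually to within 3.5 kcal/mol (how far the span above reaches from its median); it is the shift's spread that the margin measures: how near either level comes to the true value is another matter. This step by the rule: -4.8 kcal/mol plus 8.2 kcal/mol comes to 3.4 kcal/mol, against 3.0 kcal/mol at B3LYP-D3(BJ)/def2-SVP, a gap of 0.4 kcal/mol, inside the margin.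

How often such an estimate holds was counted on some computed cases of the class; for further cases it may hold less often.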